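`COc1ccc([CH:1]=[N+:8]=[N-:4])cc1.c1coc([C:5]#[CH:9])n1>>COc1ccc([C@@H:1]2[N:8]=[N:4][CH:9]=[C:5]2c2ncco2)cc1`

`COc1ccc([CH:1]=[N+:8]=[N-:4])cc1.c1coc([C:5]#[CH:9])c1>>COc1ccc([C@H:1]2[N:8]=[N:4][CH:9]=[C:5]2c2ccco2)cc1`

Taken from left to right as drawn, each of the two reactions is a 1,3-dipolar cycloaddition of a diazo compound to an alkyne.

Both reactions have the same diazo compound on the left-hand side: C1 bears one hydrogen and a para-methoxyphenyl group and is double-bonded to N8, and N8 is double-bonded to the terminal N4, with a formal positive charge on N8 and a formal negative charge on N4. Its partner in both is a terminal alkyne, whose triple bond joins C5 to C9, with one hydrogen on C9. The right-hand side of each reaction is one neutral molecule with a five-membered ring of C1, N8, N4, C9 and C5. In the oxazol-2-yl member and the 2-furyl member alike, the right-hand side has two bonds that the left-hand side has not: C1-C5 and N4-C9. No link between two atoms is gone. C1-N8 drops to a single bond, and C5-C9 drops to a double bond. The formal charges on N8 and N4 are gone. The one group that is changed is the ring on C5. In the oxazol-2-yl member, C5 is joined to a ring carbon that lies between a ring oxygen and a ring nitrogen; in the 2-furyl member, to a ring carbon that lies between a ring oxygen and a ring carbon bearing hydrogen. On both sides of each reaction this group sits on C5, an atom whose bonds change. The position that tells the two groups apart lies further off, next to the ring carbon joined to C5.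

Reactants and products keep the structures optimised at B3LYP-D3(BJ)/def2-SVP, at whichever level their energy is computed; a reaction energy is, for both members, the difference between the separate, relaxed molecules of the two sides, left-hand side subtracted from right-hand side; the reaction energies compared are electronic ones, for the gas phase; two reaction energies within 1.0 kcal/mol of each other are too close to call; otherwise the more negative one is named as the lower. The reaction energies at B3LYP/def2-SVP are -47.7 kcal/mol (the oxazol-2-yl member) and -46.2 kcal/mol (the 2-furyl member): the oxazol-2-yl member is lower in reaction energy by 1.5 kcal/mol. For the reaction energy at B3LYP-D3(BJ)/def2-SVP the calculation returns -55.5 kcal/mol for the oxazol-2-yl member and -54.5 kcal/mol for the 2-furyl member: a difference of 1.0 kcal/mol, too close to call. The 2-furyl member's reaction energy less the oxazol-2-yl member's equals the energy of an exchange on paper, in which the 2-furyl member's reaction runs forwards and the oxazol-2-yl member's backwards. Between B3LYP/def2-SVP and B3LYP-D3(BJ)/def2-SVP the shifts in reaction energy are -7.8 kcal/mol for the oxazol-2-yl member, -8.3 kcal/mol for the 2-furyl member: the difference goes from +1.5 kcal/mol to +1.0 kcal/mol, a change of 0.5 kcal/mol. For 566 counted pairs from 491 reactions of the class, this change of level shifts a reaction energy by 6.8 kcal/mol and the difference within a pair by 0.8 kcal/mol, median sizes; in eight pairs out of ten the difference changes by at most 1.6 kcal/mol; a lower member is named at B3LYP/def2-SVP in 415 pairs; at B3LYP-D3(BJ)/def2-SVP that member stays lower in 372, gives way in 7, and the call is too close in 36; this pair is one of the pairs counted for the class. On a further pair from this class, no correction is applied: the difference at B3LYP/def2-SVP is taken over at B3LYP-D3(BJ)/def2-SVP, and eight times out of ten that misses by 1.6 kcal/mol or less; the lower member stays the lower in 372 of 415 pairs that can be ranked; single reaction energies are shifted at least twice as much, 6.8 kcal/mol against 0.8 kcal/mol in the median; agreement between the two settings is counted; the accuracy of either level is a separate matter. Held against that rule, this pair's difference changes by 0.5 kcal/mol, within the rule's 1.6 kcal/mol; the oxazol-2-yl member lies lower at B3LYP/def2-SVP, while at B3LYP-D3(BJ)/def2-SVP no lower member can be named.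

How often such an estimate holds was counted on some computed cases of the class; for further cases it may hold less often.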